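`CC(C)/[CH:6]=[CH:7]/[CH2:1][Se@:9](C)=[O:5]`

How high is the barrier of this step at each level of theory, and how far does each level differ from the level of the geometries? The ring of five atoms in which the bonds change at the saddle point, C1, C7, C6, O5 and Se9, belongs to the step `CC(C)/[CH:6]=[CH:7]/[CH2:1][Se@:9](C)=[O:5]>>CC(C)[C@H:6]([CH:7]=[CH2:1])[O:5][Se:9]C`. As drawn, from left to right, this step is a [2,3]-sigmatropic rearrangement of an allylic sulfoxide or selenoxide (the Mislow-Evans type).

In the reactant, C6 and C7 share the double bond and C6 bears the isopropyl group. C1 is the methylene group bound to Se9, and Se9 also carries a methyl group and O5. The drawing demands two bond events: C6-O5 forms and C1-Se9 breaks. Meanwhile C7-C1 rises to a double bond, while C6-C7 and Se9-O5 each drop to a single bond. The product has a terminal vinyl group on C6, and O5 links C6 to Se9.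

The saddle point and the minima on both sides were optimised at B3LYP-D3(BJ)/def2-SVP in the gas phase, and every other level is a single point on those geometries. How high is the barrier at the geometry's own level, and what does the whole step release or cost? Barriers are counted from the reactant at its lowest located minimum; unless something else is named they are given in electronic energy, in the gas phase, at B3LYP-D3(BJ)/def2-SVP. The calculation finds a barrier in electronic energy above the reactant at its lowest located minimum at B3LYP-D3(BJ)/def2-SVP in the gas phase that comes to 7.7 kcal/mol. For the whole step it has a reaction energy of -18.2 kcal/mol in electronic energy between the separate, relaxed molecules of the two sides at B3LYP-D3(BJ)/def2-SVP in the gas phase.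

What happens when the dispersion term is left out and the basis set is kept? That level yields a barrier in electronic energy above the reactant at its lowest located minimum at B3LYP/def2-SVP//B3LYP-D3(BJ)/def2-SVP in the gas phase that comes to 8.6 kcal/mol. Its energy for the whole step is a reaction energy of -18.6 kcal/mol in electronic energy between the separate, relaxed molecules of the two sides at B3LYP/def2-SVP//B3LYP-D3(BJ)/def2-SVP in the gas phase. At B3LYP-D3(BJ)/def2-SVP, in electronic energy, the D3(BJ) dispersion term moves the barrier, counted from the reactant at its lowest located minimum, by 0.9 kcal/mol, which counts as about the same.

Then the basis set changes, still with no dispersion term. Here the saddle point stands at a barrier in electronic energy above the reactant at its lowest located minimum at B3LYP/6-31G(d)//B3LYP-D3(BJ)/def2-SVP in the gas phase that comes to 8.9 kcal/mol. The two sides are separated by a reaction energy of -18.2 kcal/mol in electronic energy between the separate, relaxed molecules of the two sides at B3LYP/6-31G(d)//B3LYP-D3(BJ)/def2-SVP in the gas phase. Set against B3LYP-D3(BJ)/def2-SVP, B3LYP/6-31G(d)//B3LYP-D3(BJ)/def2-SVP raises the barrier, counted from the reactant at its lowest located minimum, by 1.2 kcal/mol, both in electronic energy in the gas phase.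

The last two levels differ from the geometry's own in both functional and basis set. What do they give for the same structures? The first of them has a barrier in electronic energy above the reactant at its lowest located minimum at PBE0-D3(BJ)/def2-TZVP//B3LYP-D3(BJ)/def2-SVP in the gas phase that comes to 13.2 kcal/mol. Its figure for the whole step is a reaction energy of -10.6 kcal/mol in electronic energy between the separate, relaxed molecules of the two sides at PBE0-D3(BJ)/def2-TZVP//B3LYP-D3(BJ)/def2-SVP in the gas phase. Set against B3LYP-D3(BJ)/def2-SVP, PBE0-D3(BJ)/def2-TZVP//B3LYP-D3(BJ)/def2-SVP raises the barrier, counted from the reactant at its lowest located minimum, by 5.5 kcal/mol, both in electronic energy in the gas phase.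

The second has a barrier in electronic energy above the reactant at its lowest located minimum at ωB97M-V/def2-TZVP//B3LYP-D3(BJ)/def2-SVP in the gas phase that comes to 15.2 kcal/mol. For the whole step it has a reaction energy of -15.7 kcal/mol in electronic energy between the separate, relaxed molecules of the two sides at ωB97M-V/def2-TZVP//B3LYP-D3(BJ)/def2-SVP in the gas phase. Set against B3LYP-D3(BJ)/def2-SVP, ωB97M-V/def2-TZVP//B3LYP-D3(BJ)/def2-SVP raises the barrier, counted from the reactant at its lowest located minimum, by 7.5 kcal/mol, both in electronic energy in the gas phase.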